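On seeing the structures, the forecaster thought of the pyridone as a carrier working at both of its ends. The reaction as drawn is `CC(C)(C)O[C@:4](Oc1ccccc1)([N@H+:11](CCN1CCCC1)C1CCCCC1)[O-:2].c1cc[nH:8][c:3](=[O:10])c1>>CC(C)(C)O[C@:4](Oc1ccccc1)([N:11](CCN1CCCC1)C1CCCCC1)[OH:2].c1cc[n:8][c:3]([OH:10])c1`.

On the left stand the substrate `CC(C)(C)O[C@:4]([O-:2])(Oc1ccccc1)[N@H+:11](CCN1CCCC1)C1CCCCC1`, with a negative charge on O2 and a positive charge on N11, and the pyridone `[O:10]=[c:3]1cccc[nH:8]1`, with H8 on N8 and a double bond from C3 to O10. On the right, O2 carries the former H8 and O10 carries the former H11. Two bonds form, O2-H8 and H11-O10, and two break, N11-H11 and N8-H8. The change drawn is a proton relay via 2-pyridone which converts a zwitterionic tetrahedral adduct into the neutral form.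

What could one say before any calculation? The forecaster reasoned that a bare alkoxide beside an ammonium centre would be a very poor species in the gas phase. It judged that neutralising these charges would supply a strong driving force. The forecaster assumed that the two protons would sit ready in a cyclic array. It reasoned that the barrier should pay mostly for compressing that ring and adjusting the heavy atoms. The two transfers were expected to be uneven. The forecaster reasoned that O2 would be the strongest base present, so H8 should lead. At the saddle point, H8 should sit largely on O2. The forecaster pictured O10 then pulling H11 from N11, and that transfer should lag. H11 would be about shared between N11 and O10.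

So what has to be known? How high the saddle point stands, and where H8 and H11 sit in it.

The geometries and energies were obtained with OrbMol v2, a neural network potential. Throughout, gas-phase electronic energy is meant, counted from the path's first minimum; at the start of the path the molecules lie together as one complex.

What separates the two sides of the step? The calculation assigns it a reaction energy of 2.3 kcal/mol, between the two end minima, the products staying together as one complex. At this level the step is slightly uphill between these complexes, so the forecast of a strong driving force did not hold. And how high is the saddle point? The answer is a barrier of 8.2 kcal/mol. The blind forecast of 3.0 kcal/mol for the barrier came out 5.2 kcal/mol too low. The barrier starts from a single conformer and arrangement of the partners, and a lower one may exist.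

Now the geometry, and for that a definition is needed: Wiberg bond orders were taken from GFN2-xTB. What do the bonds that break look like on the left of the equation? The reactant side shows N11-H11 measuring 1.04 Å at the reactant end of the path and an N8-H8 distance of 1.04 Å at the reactant end.

Which bonds among the heavy atoms deserve a check? The saddle point has C4-O2 with a bond order of 1.07 in the transition state and O10-C3 with a bond order of 1.31.

Where, then, is H8? A yardstick comes from the right of the equation, with an O2-H8 length of 0.99 Å in the path's last minimum. In the saddle point, the nitrogen side of H8 shows N8-H8 of length 1.60 Å at the transition state, alongside N8-H8 with a bond order of 0.15. On the oxygen side, the computation finds O2-H8 with a bond order of 0.70 and an O2-H8 distance of 1.03 Å in the transition structure. The forecast of 1.10 Å for O2-H8 proved 0.07 Å too long.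

And H11? Once more the right of the equation supplies the yardstick, with H11-O10 measuring 1.00 Å in the path's last minimum. In the saddle point, the nitrogen side of H11 shows an N11-H11 length of 1.20 Å in the transition state, alongside N11-H11 with a bond order of 0.53. Setting the two nitrogen contacts side by side, N8-H8 in the transition structure, 1.60 Å, is longer than N11-H11, 1.20 Å. The remaining contact, on O10, comes with H11-O10 with a bond order of 0.34 in the transition structure and an H11-O10 distance of 1.32 Å in the transition state. The forecast of 1.35 Å for H11-O10 was 0.03 Å too long. The potential imitates ωB97M-V in def2-TZVPD. A fit to DFT on similar steps lowered the energy of the saddle point by three tenths of a kcal/mol. Zero-point energy is left out of the electronic energies, and a hydrogen moves in this step.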